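Two bonds have to be made in `[N-:1]=[N+:4]=[O:8].COCC[C:3]#[CH:7]>>COCC[c:3]1[o:8][n:4][n:1][cH:7]1`: O8-C3 and N1-C7. O8 bonds to C3, the alkyne carbon that carries the methoxyethyl chain, and N1 bonds to C7, the alkyne carbon that carries the hydrogen. No bond is drawn as lost. The product ring has five atoms, C3, O8, N4, N1 and C7, and O8-N4, N4-N1 and C3-C7 remain as links of that ring. The step drawn here, read from left to right, is a 1,3-dipolar cycloaddition of nitrous oxide to an alkyne.

The saddle point of this step, where the reacting atoms form a ring of five atoms, and the minima on both sides were optimised at B3LYP-D3(BJ)/def2-SVP in gas phase. Every other level taken up here is a single point on those geometries. How high is the barrier at the geometry's own level, what reaction energy goes with it, and how far do these numbers differ from level to level?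

Unless something else is named, an energy here is an electronic energy at B3LYP-D3(BJ)/def2-SVP in the gas phase and a barrier is counted from the separated molecules. The calculation gives a 22.9 kcal/mol barrier in electronic energy above the separated molecules at B3LYP-D3(BJ)/def2-SVP in the gas phase. The step has a reaction energy that comes to -47.1 kcal/mol in electronic energy between the separate, relaxed molecules of the two sides at B3LYP-D3(BJ)/def2-SVP in the gas phase.

Take first B3LYP-D3(BJ)/6-31G(d), the level with the same functional and another basis set. This single point has a 20.6 kcal/mol barrier in electronic energy above the separated molecules at B3LYP-D3(BJ)/6-31G(d)//B3LYP-D3(BJ)/def2-SVP in the gas phase. The step then has a reaction energy that comes to -51.6 kcal/mol in electronic energy between the separate, relaxed molecules of the two sides at B3LYP-D3(BJ)/6-31G(d)//B3LYP-D3(BJ)/def2-SVP in the gas phase. Going from B3LYP-D3(BJ)/def2-SVP to B3LYP-D3(BJ)/6-31G(d)//B3LYP-D3(BJ)/def2-SVP, in electronic energy in the gas phase, lowers the barrier, counted from the separated molecules, by 2.3 kcal/mol.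

Three levels with a second functional come next, one basis set after another. The first of them keeps the basis set of the geometry's level and yields a 27.4 kcal/mol barrier in electronic energy above the separated molecules at ωB97X-D/def2-SVP//B3LYP-D3(BJ)/def2-SVP in the gas phase. Alongside stands a reaction energy that comes to -50.3 kcal/mol in electronic energy between the separate, relaxed molecules of the two sides at ωB97X-D/def2-SVP//B3LYP-D3(BJ)/def2-SVP in the gas phase. Going from B3LYP-D3(BJ)/def2-SVP to ωB97X-D/def2-SVP//B3LYP-D3(BJ)/def2-SVP, in electronic energy in the gas phase, raises the barrier, counted from the separated molecules, by 4.5 kcal/mol. The next basis set in that series brings a 30.8 kcal/mol barrier in electronic energy above the separated molecules at ωB97X-D/def2-TZVP//B3LYP-D3(BJ)/def2-SVP in the gas phase. With it comes a reaction energy that comes to -44.2 kcal/mol in electronic energy between the separate, relaxed molecules of the two sides at ωB97X-D/def2-TZVP//B3LYP-D3(BJ)/def2-SVP in the gas phase. Going from B3LYP-D3(BJ)/def2-SVP to ωB97X-D/def2-TZVP//B3LYP-D3(BJ)/def2-SVP, in electronic energy in the gas phase, raises the barrier, counted from the separated molecules, by 7.9 kcal/mol. The third of these levels changes the basis set once again and has a 28.5 kcal/mol barrier in electronic energy above the separated molecules at ωB97X-D/6-311+G(d,p)//B3LYP-D3(BJ)/def2-SVP in the gas phase. Beside it stands a reaction energy that comes to -46.0 kcal/mol in electronic energy between the separate, relaxed molecules of the two sides at ωB97X-D/6-311+G(d,p)//B3LYP-D3(BJ)/def2-SVP in the gas phase. Going from B3LYP-D3(BJ)/def2-SVP to ωB97X-D/6-311+G(d,p)//B3LYP-D3(BJ)/def2-SVP, in electronic energy in the gas phase, raises the barrier, counted from the separated molecules, by 5.6 kcal/mol.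

One level remains, M06-2X/6-311+G(d,p), and the single point there yields a 28.6 kcal/mol barrier in electronic energy above the separated molecules at M06-2X/6-311+G(d,p)//B3LYP-D3(BJ)/def2-SVP in the gas phase. The step comes with a reaction energy that comes to -46.2 kcal/mol in electronic energy between the separate, relaxed molecules of the two sides at M06-2X/6-311+G(d,p)//B3LYP-D3(BJ)/def2-SVP in the gas phase. Going from B3LYP-D3(BJ)/def2-SVP to M06-2X/6-311+G(d,p)//B3LYP-D3(BJ)/def2-SVP, in electronic energy in the gas phase, raises the barrier, counted from the separated molecules, by 5.7 kcal/mol.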